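`C[C:9]1=[C:8](F)[CH2:6][S:2](=O)(=O)[CH2:4]1>>C[C:9]([C:8](F)=[CH2:6])=[CH2:4].O=[S:2]=O`

`C[C:9]1=[C:8](c2cccc(F)c2)[CH2:6][S:2](=O)(=O)[CH2:4]1>>C[C:9]([C:8](c1cccc(F)c1)=[CH2:6])=[CH2:4].O=[S:2]=O`

Read from left to right, both reactions drawn here are of one class: each is a cheletropic loss of sulfur dioxide from a 3-sulfolene to a diene.

One group separates the two drawings: the fluoro member carries a fluorine atom on C8, and the 3-fluorophenyl member carries a 3-fluorophenyl group on that same carbon. The rest of the starting ring is identical in the two. Each reactant is a five-membered ring of S2, C4, C9, C8 and C6. S2 carries two oxygens, C4 and C6 are methylene carbons, and C9 and C8 share the ring double bond. C9 also bears a methyl group.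

In both reactions two bonds break, C6-S2 and C4-S2, and the drawing shows no bond forming between atoms that were apart. C6-C8 rises to a double bond, C9-C4 rises to a double bond, and C8-C9 drops to a single bond. The ring is gone, and the carbons C4, C9, C8 and C6 remain linked as an open chain.

The changed group sits on C8, directly next to C6, one of the two carbons that part from S2. The bond from C8 to the group stands unchanged in the drawing.

One product is a diene with C6 and C4 as its methylene ends, the methyl group on C9 and the changed group on C8. The other product is sulfur dioxide, made of S2 and its two oxygens, and it is the same in both reactions.

The kind of energy and the level stay the same throughout: electronic energy, at B3LYP-D3(BJ)/def2-SVP; the zero of both barriers is the reactant at its lowest located minimum; each structure is the one optimised in the gas phase, with the solvent model added by a single-point calculation; two barriers that lie 1.0 kcal/mol or less apart count as too close to call.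

The fluoro member comes to a barrier of 20.0 kcal/mol in the gas phase, the 3-fluorophenyl member to one of 20.6 kcal/mol; with 0.6 kcal/mol between the two, the barriers are too close to call.

The fluoro member's barrier stands at 20.9 kcal/mol and the 3-fluorophenyl member's at 22.9 kcal/mol in a conductor-like polarizable continuum model of acetonitrile: the fluoro member has the lower barrier, by 2.0 kcal/mol.

The change from the gas phase to the conductor-like model of acetonitrile moves the fluoro member's barrier by +0.9 kcal/mol and the 3-fluorophenyl member's by +2.3 kcal/mol; the 3-fluorophenyl member's barrier less the fluoro member's makes a gap of +0.6 kcal/mol before the change and of +2.0 kcal/mol after, a move of 1.4 kcal/mol.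

Over 397 counted pairs, made of 293 reactions of this class, a gap moves by 0.7 kcal/mol in the median where a barrier moves by 0.9 kcal/mol (sizes alone), and by 1.5 kcal/mol or less in eight pairs of ten; where the gap is called in the gas phase, in 225 pairs, the order holds in the conductor-like model of acetonitrile in 173, turns in 1 and is too close to call in 51; this pair is one of those counted.

If a further pair of this class is in question, take the gap in the gas phase as the estimate of the gap in the conductor-like model of acetonitrile, usually to within 1.5 kcal/mol; against a gap's 0.7 kcal/mol, a barrier's own median move is 0.9 kcal/mol: more, but not twice as much; how true the continuum model is lies outside these numbers.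

This pair's gap moves by 1.4 kcal/mol, within the allowance of 1.5 kcal/mol; and an order that cannot be called in the gas phase is called in the conductor-like model of acetonitrile: the lower barrier is the fluoro member's.

How often such an estimate holds was counted on some computed cases of the class; for further cases it may hold less often.

Outside that comparison, on the same geometries, the more reliable ωB97M-V/def2-TZVP gives gas-phase barriers of 33.9 kcal/mol for the fluoro member and 35.0 kcal/mol for the 3-fluorophenyl member.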